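How high is the barrier for this step, `O(CC(F)(F)F)[C@@]([C@H]1C[C@H](C[C@@H]2[C@@H]1[C@@](C)(C([C@@H](CCCC)C)=C(O)C2=O)C(=O)CCO)C)([NH2+:9]CCC)[O-:2].c1c[nH:1][c:3](=[O:5])cc1>>C1[C@H]2C(=O)C(=C([C@](C)([C@@H]2[C@H](C[C@H]1C)[C@](OCC(F)(F)F)([NH:9]CCC)[OH:2])C(CCO)=O)[C@H](C)CCCC)O.c1c[n:1][c:3](cc1)[OH:5]`, and where do H9 and H1 stand at the saddle point?

On seeing the structures, the forecaster thought that the pyridone would act as a relay. It should hand H1 from N1 to the alkoxide oxygen O2, and its carbonyl oxygen O5 should take H9 from the ammonium nitrogen N9. The forecaster reasoned that the separated charges on atoms bonded to the same carbon would be poorly supported in the gas phase. The barrier should mainly reflect the cost of stretching both protons before neutralising those charges pays back. The forecaster judged the bare alkoxide to be the strongest driving force. Both protons should sit near the middle of their contacts at the saddle point. N1-H1 should be stretched beyond a normal bond. H9 would approach O5 in a short, strong contact that was partly covalent.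

Now read the drawing itself. In the substrate one carbon carries the trifluoroethoxy group, the negative O2 and the positive N9 with its propyl group. In the pyridone, N1 bears H1 and C3 bears O5 as a carbonyl. Two bonds form, O2-H1 and H9-O5, and two break, N9-H9 and N1-H1. O5-C3 becomes single. The products are a neutral adduct, with a hydroxyl on O2 and an uncharged N9, and the hydroxypyridine, with the former H9 on O5.

The change drawn is a proton relay via 2-pyridone that turns a zwitterionic tetrahedral adduct into the neutral one.

Your first question was the height.

The source of the geometries and energies is OrbMol v2 (a neural network potential).

The zero is the minimum at the start of the path, with gas-phase electronic energy; at the reactant end the molecules form a single complex.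

This step has a barrier that comes to 5.1 kcal/mol. The blind forecast of 4.0 kcal/mol for the barrier lies 1.1 kcal/mol under the calculated value. The whole step comes with a reaction energy of -2.8 kcal/mol from the first minimum to the last, the products lying together as one complex. A single conformer and arrangement of the partners was followed, and a lower one is not ruled out.

Your second question was where the hydrogens stand. Take the bonds that break: the computation finds an N9-H9 distance of 1.05 Å at the path's reactant end and N1-H1 measuring 1.04 Å in the path's first minimum. The bonds that form come with an O2-H1 distance of 1.00 Å at the end of the path and H9-O5 measuring 1.00 Å at the path's end.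

One definition helps here. The bond orders are Wiberg values, computed with GFN2-xTB. The two bonds around H9 show N9-H9 with a bond order of 0.56 in the transition state and H9-O5 with a bond order of 0.31. The two bonds around H1 show N1-H1 with a bond order of 0.42 and O2-H1 with a bond order of 0.45. The carbonyl bond of the pyridone has O5-C3 with a bond order of 1.36.

Now the distances around H9: the saddle point has an N9-H9 separation of 1.18 Å at the saddle point and H9-O5 measuring 1.33 Å at the transition state. The forecast of 1.35 Å for H9-O5 is 0.02 Å longer than the calculated value. Around H1, the same picture has O2-H1 measuring 1.19 Å at the saddle and N1-H1 measuring 1.29 Å at the saddle. The forecast of 1.30 Å for N1-H1 is 0.01 Å longer than the calculated value. The potential mimics ωB97M-V with def2-TZVPD. One shift fitted to DFT on similar steps lowered the energy of the saddle point by three tenths of a kcal/mol. Zero-point energy is missing from the electronic energies, and a hydrogen moves in this step.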